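How much of the new ring exists at the saddle point of this step? The reaction as drawn is `Cl[C:3]#[N+:5][O-:4].C[C:9](c1ncco1)=[O:1]>>C[C@:9]1(c2ncco2)[O:4][N:5]=[C:3](Cl)[O:1]1`. The step drawn here, read from left to right, is a 1,3-dipolar cycloaddition of a nitrile oxide to a carbonyl group. Partner A is `[O-:4][N+:5]#[C:3]Cl`, which bears C3, O4 and N5, and partner B is `C[C:9](=[O:1])c1ncco1`, which bears O1 and C9. In partner A, C3 carries the chlorine and a triple bond to N5, and N5, with a formal positive charge, carries O4, with a formal negative charge. In partner B, C9 carries a methyl group, an oxazole ring and the double bond to O1. Two bonds form, C3-O1 and O4-C9, and they close a five-membered ring of C3, O1, C9, O4 and N5. The triple bond C3-N5 ends as a double bond, with the chlorine still on C3, and O1-C9 drops to a single bond. How long are the two new contacts at the saddle point, and how much bond order have they gained? Which partner gives electrons to the other? What does it cost to bend each partner into shape, and how high is the barrier?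

The optimised transition state has C3-O1 at 1.94 Å and O4-C9 at 2.26 Å at the transition state, and its vibrations include a single imaginary frequency of 410i cm-1. Beside these, the product has a C3-O1 distance of 1.35 Å at the product end of the path and an O4-C9 distance of 1.45 Å. By bond order is meant the Wiberg bond order in the IAO basis, by charge the IAO charge, at B3LYP-D3(BJ)/def2-SVP. In these terms the transition state has a bond order of 0.31 for C3-O1 at the transition state and a bond order of 0.22 for O4-C9. Within the partners, the same structure has a bond order of 2.06 for C3-N5, a bond order of 1.53 for O1-C9 and a bond order of 1.33 for O4-N5. Where on the path does that place the structure? The two forming bonds have made 27% of their change in bond order on average, and this is an early transition state. Along the path the bonds change in one stage.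

Which partner gives electrons? Across the two frontier pairings, the gap from the HOMO of partner B to the LUMO of partner A at B3LYP-D3(BJ)/def2-SVP, 6.5 eV, is larger than the gap from the HOMO of partner A to the LUMO of partner B at B3LYP-D3(BJ)/def2-SVP, 5.2 eV. As for the charge that moves, partner A has given up 0.03 e of charge at the transition state, and partner B has taken up 0.03 e of charge at the transition state.

The cost of bending the partners comes next. What follows is enthalpy at ωB97M-V/def2-TZVP on geometries from B3LYP-D3(BJ)/def2-SVP in the gas phase wherever nothing else is named, with each barrier counted from the complex of the two partners. The 19.9 kcal/mol of electronic energy to distort partner A, the 3.9 kcal/mol of electronic energy to distort partner B and the electronic interaction energy of -17.0 kcal/mol between them add up to the barrier of 6.8 kcal/mol in electronic energy above the separated molecules at B3LYP-D3(BJ)/def2-SVP in the gas phase. The step itself presents a 14.6 kcal/mol barrier in enthalpy above the complex of the two partners at ωB97M-V/def2-TZVP//B3LYP-D3(BJ)/def2-SVP in the gas phase. It ends with a -38.2 kcal/mol reaction energy in enthalpy between the minima at the two ends of the path at ωB97M-V/def2-TZVP//B3LYP-D3(BJ)/def2-SVP in the gas phase.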